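In the step `O=[C:1]1[CH2:6][CH:7]=[C:3]1Oc1ccccc1>>O=[C:1]=[C:3](Oc1ccccc1)[CH:7]=[CH2:6]`, C1-C6 breaks and no new bond forms. Among the bonds that stay, C1-C3 rises to a double bond, C3-C7 drops to a single bond and C7-C6 rises to a double bond. The reactant holds a four-membered ring, and the product has lost that ring and kept its phenyl ring. C1 keeps its oxygen, C3 keeps the phenoxy group, and C6 and C7 end as a vinyl group on C3. As drawn, from left to right, this step is an electrocyclic ring opening of a cyclobutenone to a vinylketene. How high is the barrier of this opening? From which point is it counted, and what becomes of the number at another level of theory or in another medium?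

Energies are given in electronic energy at ωB97M-V/def2-TZVP//B3LYP-D3(BJ)/def2-SVP in the gas phase and a barrier is counted from the reactant at its lowest located minimum, unless something else is named. For the breaking of C1-C6, the calculation finds a barrier of 32.6 kcal/mol at ωB97M-V/def2-TZVP//B3LYP-D3(BJ)/def2-SVP in the gas phase, in electronic energy, above the reactant at its lowest located minimum. What happens when the zero moves? The minimum at the reactant end of the path is a starting point of its own. The opening then shows a barrier of 32.5 kcal/mol at ωB97M-V/def2-TZVP//B3LYP-D3(BJ)/def2-SVP in the gas phase, in electronic energy, above the minimum at the reactant end of the path.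

The next question is the level of theory. The geometries stay as they are, and the energy alone is taken again. The barrier in electronic energy above the reactant at its lowest located minimum in the gas phase, always with the saddle point and the minima on both sides as optimised at B3LYP-D3(BJ)/def2-SVP, comes to 29.4 kcal/mol at B3LYP-D3(BJ)/def2-SVP, 30.2 kcal/mol at B3LYP/6-31G(d), 34.0 kcal/mol at M06-2X/6-31G(d), 34.6 kcal/mol at ωB97X-D/def2-SVP and 32.6 kcal/mol at ωB97M-V/def2-TZVP. Three comparisons start from the level of the geometries. In electronic energy in the gas phase, the change from B3LYP-D3(BJ)/def2-SVP to B3LYP/6-31G(d)//B3LYP-D3(BJ)/def2-SVP moves the barrier, counted from the reactant at its lowest located minimum, by 0.8 kcal/mol: the two values count as about the same. Next, in electronic energy in the gas phase, the change from B3LYP-D3(BJ)/def2-SVP to M06-2X/6-31G(d)//B3LYP-D3(BJ)/def2-SVP raises the barrier, counted from the reactant at its lowest located minimum, by 4.6 kcal/mol. A third comparison closes the series: in electronic energy in the gas phase, the change from B3LYP-D3(BJ)/def2-SVP to ωB97X-D/def2-SVP//B3LYP-D3(BJ)/def2-SVP raises the barrier, counted from the reactant at its lowest located minimum, by 5.2 kcal/mol.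

The last question concerns the medium, and four continuum treatments enter here, two for each of two solvents. The barrier, counted from the reactant at its lowest located minimum, moves by 1.0 kcal/mol on the way from the gas phase into a conductor-like polarizable continuum model of acetonitrile, at B3LYP-D3(BJ)/def2-SVP, in electronic energy: the two values count as about the same. With the second model of that solvent, the barrier, counted from the reactant at its lowest located minimum, rises by 1.8 kcal/mol on the way from the gas phase into the SMD (solvation model based on density) continuum model of acetonitrile, at B3LYP-D3(BJ)/def2-SVP, in electronic energy. The other solvent receives the same two treatments: the barrier, counted from the reactant at its lowest located minimum, moves by 0.6 kcal/mol on the way from the gas phase into a conductor-like polarizable continuum model of toluene, at B3LYP-D3(BJ)/def2-SVP, in electronic energy: the two values count as about the same. In its second model, the barrier, counted from the reactant at its lowest located minimum, rises by 1.4 kcal/mol on the way from the gas phase into the SMD (solvation model based on density) continuum model of toluene, at B3LYP-D3(BJ)/def2-SVP, in electronic energy.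

Where does the step lead? The ring has become the open chain `C=CC(=C=O)Oc1ccccc1`. The opening has a 9.5 kcal/mol reaction energy at ωB97M-V/def2-TZVP//B3LYP-D3(BJ)/def2-SVP in the gas phase, in electronic energy, between the minima at the two ends of the path. The geometry's own level gives a 6.7 kcal/mol reaction energy at B3LYP-D3(BJ)/def2-SVP in the gas phase, in electronic energy, between the minima at the two ends of the path.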